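The cyclopropyl member is drawn as `C[SiH:4](C)[CH2:5][C:1](C1CC1)=[O:3]>>C[SiH:4](C)[O:3][C:1](C1CC1)=[CH2:5]`, and the hydrogen member as `C[SiH:4](C)[CH2:5][CH:1]=[O:3]>>C[SiH:4](C)[O:3][CH:1]=[CH2:5]`. The two reactions shown share their class: either one, taken from left to right as drawn, is a 1,3-shift of a silyl group from carbon to oxygen.

Both members share the same four reacting atoms, Si4, C5, C1 and O3, and the same change among them. On the left-hand side of each, a dimethylsilyl group is attached through Si4 to the methylene carbon C5, and C5 is attached to the carbonyl carbon C1, which carries O3. That left-hand side is a ketone in the cyclopropyl member and an aldehyde in the hydrogen member. On the right-hand side of each stands a silyl enol ether, with Si4 on O3 and a methylene end at C5. Si4-O3 forms and Si4-C5 is lost. C5-C1 rises to a double bond, and C1-O3 drops to a single bond. The one group changed is the group on C1: a cyclopropyl ring in the cyclopropyl member, a hydrogen atom in the hydrogen member. On each side this group sits on C1, itself an atom whose bonds change.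

Right-hand side less left-hand side, taken between the reactant and the product, each at its lowest located minimum: that is either member's reaction energy; two reaction energies within 1.0 kcal/mol of each other are too close to call; otherwise the more negative one is named as the lower; the four reaction energies are computed at B3LYP-D3(BJ)/def2-SVP for the gas phase; reactants and products keep the structures optimised at B3LYP-D3(BJ)/def2-SVP, where their harmonic frequencies are computed as well; each free energy is that of ideal gases at 1 atm and 298.15 K. Taken in electronic energy, the reaction energy is -5.2 kcal/mol in the cyclopropyl member's case and -9.5 kcal/mol in the hydrogen member's; the difference comes to 4.3 kcal/mol, and the lower value belongs to the hydrogen member. The cyclopropyl member's reaction energy in free energy amounts to -4.7 kcal/mol, the hydrogen member's to -8.8 kcal/mol; the difference comes to 4.1 kcal/mol, and the lower value belongs to the hydrogen member. The hydrogen member's reaction energy less the cyclopropyl member's equals the energy of an exchange on paper, in which the hydrogen member's reaction runs forwards and the cyclopropyl member's backwards. The shifts from electronic energy to free energy are +0.5 kcal/mol (the cyclopropyl member) and +0.7 kcal/mol (the hydrogen member); the difference reads -4.3 kcal/mol in electronic energy and -4.1 kcal/mol in free energy and so changes by 0.2 kcal/mol. The count for this class covers 196 pairs built from 185 reactions: signs aside, the median is 0.5 kcal/mol for a reaction energy's shift and 0.6 kcal/mol for a difference's change, and 1.2 kcal/mol bounds the change in eight pairs out of ten; 145 pairs can be ranked in electronic energy, and in free energy the ranking is unchanged in 136, reversed in none and lost, as too close, in 9; this pair is one of the pairs counted for the class. If a pair is a new one of this class, the difference in electronic energy serves as the estimate in free energy, to within 1.2 kcal/mol eight times out of ten; of the 145 ranked pairs the ranking survives in 136; in this class one reaction energy alone shifts no more than a difference changes: 0.5 kcal/mol against 0.6 kcal/mol in the median; the counts compare one setting with the other and give no verdict on the harmonic treatment. The rule, applied to this pair, misses by 0.2 kcal/mol, within the 1.2 kcal/mol allowed; in electronic energy as in free energy, the lower reaction energy belongs to the hydrogen member.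

How often such an estimate holds was counted on some computed cases of the class; for further cases it may hold less often.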